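Look at the two drawn dipoles first: `[CH:2]#[N+:3][CH2-:5]` and `[CH2-:5][N+:3]#[C:2]C`. They share the chain of C2, N3 and C5, and they part ways in one spot: the hydrogen member carries a hydrogen on C2, the methyl member a methyl group. C5 is a plain methylene end in both. The alkene is the same in both members, `[CH2:1]=[C:7](C)[N+](=O)[O-]`. Its C7 holds a methyl group and a nitro group, and its C1 is a bare methylene end. C2-C1 forms, C5-C7 forms, C2-N3 drops to a double bond and C1-C7 drops to a single bond. The product in each case is a five-membered ring with a carbon-nitrogen double bond, `C[C@@]1([N+](=O)[O-])CC=NC1` for hydrogen and `CC1=NC[C@@](C)([N+](=O)[O-])C1` for methyl. So the one change sits directly on an atom that gains a bond.

The forecaster reasoned that the pairing of C2 with C1 should organise this orientation of the partners. The forecaster thought a methyl group on C2 would donate electrons into that carbon and make it a poorer electrophile, but it probably mistook the role of C2, which should be the nucleophile toward the electron-poor C1. It argued that the group would also sit in the way at C2 and would add some distortion in bending the dipole into shape. The forecaster concluded that the hydrogen member should have the lower barrier, and it guessed a figure for the gap between the two.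

The level is ωB97M-V/def2-TZVP//B3LYP-D3(BJ)/def2-SVP in the gas phase and the energies are given in electronic energy, unless something else is named; a barrier is counted from the separated molecules. On the ranking of the two members, the blind forecast that the hydrogen member would have the lower barrier does not hold: the barrier in electronic energy above the separated molecules at ωB97M-V/def2-TZVP//B3LYP-D3(BJ)/def2-SVP in the gas phase for the methyl member, -1.3 kcal/mol, is lower than that for the hydrogen member, 0.8 kcal/mol. The blind forecast of 2.0 kcal/mol for the gap by which the hydrogen member would lie below the other, both barriers taken in electronic energy above the separated molecules at ωB97M-V/def2-TZVP//B3LYP-D3(BJ)/def2-SVP in the gas phase, came out 4.1 kcal/mol too large. In the calculation, the barrier in electronic energy above the separated molecules at ωB97M-V/def2-TZVP//B3LYP-D3(BJ)/def2-SVP in the gas phase of the methyl member lies 2.1 kcal/mol below that of the hydrogen member.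

The next stop is the transition state of each member, with the dipole and the alkene drawn toward each other. Charges are IAO charges and bond orders are Wiberg bond orders in the IAO basis, at B3LYP-D3(BJ)/def2-SVP. The atom to check is C2, where the group was swapped. At that carbon, the charge on C2 at the transition state of the hydrogen member, -0.08 e, is more negative than that at the transition state of the methyl member, 0.07 e. Then comes C5, the methylene end of the dipole. There, the charge on C5 at the transition state of the hydrogen member, -0.22 e, is more positive than that at the transition state of the methyl member, -0.25 e. Next come the two new bonds and the alkene carbons they reach, C1 and C7. On those points, the two members are about the same in the mean share of their change in bond order that the two forming bonds have made, the charge on C1, the charge on C7 and the synchronicity, all at the transition state. As for where the saddle point stands on the path, the transition state is early in both members.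

Past the saddle point the ring closes up and the product is reached. For the whole step, the reaction energy in electronic energy between the separate, relaxed molecules of the two sides at ωB97M-V/def2-TZVP//B3LYP-D3(BJ)/def2-SVP in the gas phase for the hydrogen member, -77.6 kcal/mol, is higher than that for the methyl member, -79.9 kcal/mol. One more comparison of the two barriers remains. The calculation also has that the barrier in electronic energy above the separated molecules at B3LYP-D3(BJ)/def2-SVP in the gas phase for the methyl member, -5.3 kcal/mol, is lower than that for the hydrogen member, -2.8 kcal/mol.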